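Begin with what is drawn: `C/N=C(\S)[C@@]1(c2cccc(F)c2)[S@+]([O-])CCC[CH2:2]1.c12ccccc2C([N:3](C1=O)[O:5])=O>>C/N=C(\S)[C@@]1(c2cccc(F)c2)[S@+]([O-])CCC[CH:2]1.C1(=O)[N:3]([OH:5])C(=O)c2ccccc12`. The substrate carries a six-membered ring of sulfur and five carbons, and the sulfur bears an oxygen, with a formal plus on sulfur and a formal minus on oxygen. C2 is a ring carbon that holds H2. Its neighbour in the ring carries the fluorinated aryl ring and a carbon double-bonded to nitrogen. The phthalimide oxyl has a radical oxygen, O5, bonded to N3. Which bonds change? C2-H2 breaks and H2-O5 forms.

Read left to right, the step is a hydrogen atom transfer to the phthalimide N-oxyl radical.

What can be argued from the drawing alone? The forecaster was shown the structures, the changing bonds, the method and what was asked, but no number. The forecaster reasoned that C2 was an ordinary secondary carbon, whose radical would gain no help from the groups next door. The forecaster judged that the carbon-hydrogen bond lost would be clearly stronger than the oxygen-hydrogen bond gained, so the step should be uphill. It reasoned that the groups around C2 would withdraw electron density and reduce the polar help at the transition state. It expected a further cost in the barrier, because soft motions should be lost when a nearly linear arrangement of C2, H2 and O5 locked in. The forecaster inferred that an uphill step should have a late transition state, with H2 past the midpoint and closer to O5. It guessed one length for each of these two bonds at that transition state.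

Before any height can be named, the terms must be fixed: the zero is the complex of the two partners, in gas-phase free energy (low modes after Grimme, 298 K, 1 atm). OrbMol v2 (a neural network potential) provided structures and energies. The potential imitates ωB97M-V with def2-TZVPD. Every electronic energy holds a correction from a small network taught on like steps at the potential's target DFT level.

How high, then, is the climb? The calculation arrives at a barrier of 20.9 kcal/mol. The blind forecast of 20.0 kcal/mol for the barrier came out 0.9 kcal/mol too low. Just one starting conformer and arrangement of the partners was followed.

And how do the two sides compare in energy? Here the answer is a 12.5 kcal/mol reaction energy between the two end minima, where the products lie together as one complex.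

Does the oxyl's own framework take part? The computed structures have N3-O5 at 1.25 Å at the path's start, N3-O5 measuring 1.33 Å at the transition state and N3-O5 measuring 1.36 Å in the path's last minimum.

What does the bond that breaks look like? The optimised geometries give C2-H2 of length 1.09 Å at the reactant end of the path and C2-H2 measuring 1.35 Å at the saddle point. The forecast of 1.33 Å for C2-H2 turned out 0.02 Å too short.

And the bond that forms? The answer comes as H2-O5 measuring 0.98 Å at the end of the path and H2-O5 measuring 1.20 Å at the transition state. The forecast of 1.20 Å for H2-O5 came out right to the printed digit. The correction enters the electronic energy only, and the thermal terms are the potential's own.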